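`COc1ccc([N:1]2[CH2:4][C:7]2(C#N)C#N)cc1>>COc1ccc([N+:1](=[CH2:4])[C-:7](C#N)C#N)cc1`

`N#C[C:7]1(C#N)[CH2:4][N:1]1c1ccncc1>>N#C[C-:7](C#N)[N+:1](c1ccncc1)=[CH2:4]`

The pair shown is made of two reactions of a single class: from left to right as drawn, a ring opening of an aziridine to an azomethine ylide each time.

The single change between the two structures is the aryl group on N1: a 4-methoxyphenyl ring in the 4-methoxyphenyl member, a 4-pyridyl ring in the 4-pyridyl member. The left-hand side of each reaction is an uncharged aziridine, a three-membered ring. Its ring atoms are N1, C4 and C7, with C4 a methylene carbon and C7 the carbon that bears two cyano groups. The right-hand side of each reaction is an open chain in which N1 stands between C4 and C7. The account of the bonds is the same for both members. C7-C4 breaks, and with it the ring is gone. N1-C4 rises to a double bond. The right-hand side carries two formal charges, a positive one on N1 and a negative one on C7. The changed group stands on N1 on both sides of each reaction, bonded through a ring carbon, and N1 is an atom whose bonds change. The atoms that distinguish the two groups are further off. In the 4-methoxyphenyl member, the methoxy group sits on the ring carbon opposite the one bonded to N1. In the 4-pyridyl member, the ring nitrogen occupies that opposite position.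

For both members the reaction energy is taken between the reactant and the product, each at its lowest located minimum, right-hand side less left-hand side; neither the kind of energy nor the medium changes: each number is an electronic reaction energy in the gas phase; reaction energies are ranked with their signs, the more negative being the lower, and not ranked at 1.0 kcal/mol or less apart; the structures of reactants and products were optimised once, at B3LYP-D3(BJ)/def2-SVP, and both levels use them.

Taken at B3LYP-D3(BJ)/def2-SVP, the reaction energy is -3.2 kcal/mol in the 4-methoxyphenyl member's case and 1.0 kcal/mol in the 4-pyridyl member's: a difference of 4.2 kcal/mol, and the 4-methoxyphenyl member lies lower.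

The 4-methoxyphenyl member has a reaction energy of -3.8 kcal/mol at B3LYP-D3(BJ)/def2-TZVP, the 4-pyridyl member one of 0.3 kcal/mol, so that the 4-methoxyphenyl member lies 4.1 kcal/mol lower.

The difference, the 4-pyridyl member's reaction energy less the 4-methoxyphenyl member's, is what a formal exchange would cost or give: the 4-pyridyl member's reaction forwards together with the 4-methoxyphenyl member's backwards.

On going from B3LYP-D3(BJ)/def2-SVP to B3LYP-D3(BJ)/def2-TZVP the reaction energy of the 4-methoxyphenyl member shifts by -0.6 kcal/mol, the one of the 4-pyridyl member by -0.7 kcal/mol; that takes the difference from +4.2 kcal/mol to +4.1 kcal/mol: a change of 0.1 kcal/mol.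

Within the class (90 counted pairs from 50 reactions), by size, reaction energies shift by 0.7 kcal/mol in the median and differences change by 0.1 kcal/mol; eight in ten differences change by no more than 0.1 kcal/mol; a lower member can be named at B3LYP-D3(BJ)/def2-SVP in 46 pairs: at B3LYP-D3(BJ)/def2-TZVP the same member is lower in 46, the other in none, and the call is too close in none; this pair is part of that count.

Given a further pair from this class, the difference at B3LYP-D3(BJ)/def2-TZVP can be put equal to the one at B3LYP-D3(BJ)/def2-SVP, a rule that is off by 0.1 kcal/mol or less eight times out of ten; in 46 of the 46 ranked pairs the lower member stays the same; the 0.1 kcal/mol of a difference compares with 0.7 kcal/mol for a reaction energy on its own: at least double; whether either level is right in itself, these counts do not say.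

Held against that rule, this pair's difference changes by 0.1 kcal/mol, within the rule's 0.1 kcal/mol; the 4-methoxyphenyl member stays the lower member, at B3LYP-D3(BJ)/def2-SVP and at B3LYP-D3(BJ)/def2-TZVP.

How often such an estimate holds was counted on some computed cases of the class; for further cases it may hold less often.

B3LYP-D3(BJ)/def2-TZVP puts the reaction energies too low: on the same geometries ωB97M-V/def2-TZVP gives +5.1 kcal/mol for the 4-methoxyphenyl member and +9.1 kcal/mol for the 4-pyridyl member. In electronic energy the step for the 4-methoxyphenyl member is therefore uphill, not downhill.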